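Question: for the rearrangement of `[H]/[C-:8]=[N+:7](\N)[C:1](=C)N=C` to `C=N[C:1](=C)/[CH:8]=[N:7]/N`, describe how the changing bonds and the energy develop along the reaction path and state the barrier.

Two bonds are involved: C1-C8 forms, and C1-N7 breaks. In the reactant, C1 is a vinylic carbon that carries a terminal methylene group and an imine nitrogen, and it is attached to N7. N7 bears the formal positive charge, holds an amino group, and is doubly bonded to C8. C8 bears the formal negative charge and one hydrogen. C1 and C8 are thus both neighbours of N7, and the carbon group centred on C1 moves from N7 to the adjacent C8. In the product, C8 is a neutral carbon with its hydrogen, still doubly bonded to N7, and N7 keeps its amino group and has no formal charge. No other connection between heavy atoms differs between the two drawings.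

Three questions are open. Where on the path does the transition state lie? How do the two bonds stand there? How high is the barrier?

Two conventions come in here. For the energies, barriers are counted from the minimum at the reactant end of the path; unless something else is named they are given in electronic energy, in the gas phase, at B3LYP-D3(BJ)/def2-SVP. For the bonding, the bond orders are of Wiberg's kind, in the IAO basis.

The shape of the profile is settled at once: the path has a single stage. There is therefore one saddle point to locate, and the place to look at is the triangle of C1, N7 and C8, where C1 is held by both of its partners. In the calculation, at 32% of the stretch of the path in which the bonds change the electronic energy at B3LYP-D3(BJ)/def2-SVP in the gas phase is 42.3 kcal/mol above the minimum at the reactant end of the path, with C1-C8 at 1.87 Å (bond order 0.46), C1-N7 at 1.66 Å (0.60). This point is the top of the profile, as the transition state lies at 32% of the stretch of the path in which the bonds change. On its position, judged by how far the bond changes have come, the transition state is early.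

How do the two bonds proceed through the stretch? For the new bond, C1-C8 reaches half of its change at 37% of the stretch of the path in which the bonds change. For the old bond, C1-N7 reaches half of its change at 41% of that stretch.

Next, look at the product end, where the question is whether C1 still has any tie to N7 and where the energy stands relative to the starting minimum. Here the computed path shows that at 98% of the stretch of the path in which the bonds change the electronic energy at B3LYP-D3(BJ)/def2-SVP in the gas phase is 6.9 kcal/mol below the minimum at the reactant end of the path, with C1-C8 at 1.50 Å (bond order 0.99), C1-N7 at 2.12 Å (0.05).

What remains is the barrier itself. The climb to the saddle point comes out as a barrier of 42.3 kcal/mol in electronic energy above the minimum at the reactant end of the path at B3LYP-D3(BJ)/def2-SVP in the gas phase. A single-point energy on the same geometries yields a barrier of 44.9 kcal/mol in electronic energy above the minimum at the reactant end of the path at ωB97M-V/def2-TZVP//B3LYP-D3(BJ)/def2-SVP in the gas phase.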